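Let us start with what is on the board: `COC(=O)[N-:5][N+:4](C)=[CH2:1].C[C:6](C=O)=[CH2:2]>>COC(=O)[N:5]1[N:4](C)[CH2:1][CH2:2][C@:6]1(C)C=O`. In the first molecule, C1 is a methylene end, doubly bonded to N4. N4 carries a methyl group and a formal positive charge. Its neighbour N5 carries the formal negative charge and a methoxycarbonyl group. In the second molecule, C2 is a methylene end as well, doubly bonded to C6, and C6 carries a methyl group and a formyl group.

Now we read across the arrow. Two bonds form: C1-C2 joins the two methylene ends, and N5-C6 joins the charged nitrogen to the carbon with the formyl group. C1-N4 drops to a single bond, and C2-C6 drops to a single bond. N4 and N5 are bonded on both sides of the arrow, and their formal charges are gone on the right. The product holds a ring of five atoms, two of them neighbouring nitrogens. In it, C6 is bonded to N5, C2, the methyl group and the formyl group. The transition state we follow here is exo, with the formyl group s-cis to the reacting C2-C6 double bond.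

The step drawn here, read from left to right, is a 1,3-dipolar cycloaddition of an azomethine imine to an alkene.

We need one convention for the walk along the path: the setting, unless another is named: electronic energy, B3LYP-D3(BJ)/def2-SVP, the gas phase, with a barrier measured from the complex of the two partners. By bond order is meant the Wiberg bond order in the IAO basis, by charge the IAO charge.

We keep our eyes on C1-C2 and N5-C6, and the point at 2% of the stretch of the path in which the bonds change has an electronic energy at B3LYP-D3(BJ)/def2-SVP in the gas phase of 2.6 kcal/mol above the complex of the two partners, with 2.78 Å for C1-C2 (bond order 0.07), 2.68 Å for N5-C6 (0.04).

Where does the transition state lie? 36% of the stretch of the path in which the bonds change lies before the transition state. Judged by how far the bond changes have come at the transition state, 30% on average (under 40% early, over 60% late), the transition state is early; the per cent of the stretch says where it lies on the way, which is another measure.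

How high is it? The climb comes out as a 7.2 kcal/mol barrier above the complex of the two partners, in electronic energy at B3LYP-D3(BJ)/def2-SVP in the gas phase. Beside it stands an 11.9 kcal/mol barrier above the complex of the two partners, in electronic energy at ωB97M-V/def2-TZVP//B3LYP-D3(BJ)/def2-SVP in the gas phase.

At that saddle point, which of the two new bonds has come further? At the transition state, C1-C2 is further along than N5-C6.

And do C1-C2 and N5-C6 change together, or one after the other? Along the path N5-C6 lags behind C1-C2. Along the path the bonds change in one stage.

Where along the stretch does each new bond pass the midpoint of its change? C1-C2 reaches half of its change at 41% of the stretch of the path in which the bonds change, and N5-C6 reaches half of its change at 68% of that stretch.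

We return to the same two bonds, C1-C2 and N5-C6, and the point at 99% of the stretch of the path in which the bonds change has an electronic energy at B3LYP-D3(BJ)/def2-SVP in the gas phase of 25.6 kcal/mol below the complex of the two partners, with 1.54 Å for C1-C2 (bond order 0.98), 1.63 Å for N5-C6 (0.85).

The path goes on beyond the point at 99% of that stretch: the energy there is still 8.6 kcal/mol above the minimum at the product end of the path. The step comes out with a -34.2 kcal/mol reaction energy between the minima at the two ends of the path, in electronic energy at B3LYP-D3(BJ)/def2-SVP in the gas phase.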